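`O=[C:6]=[CH:8]/[CH:3]=[CH:1]\[CH:7]=[CH:5]/c1ccco1`

C5 carries a furan ring, joined through the ring carbon next to the furan oxygen, along with one hydrogen and its chain neighbour C7. C6 is the central carbon of a ketene unit: it has its oxygen on one side through a double bond, C8 on the other side through a second double bond, and no hydrogen. C8, the atom next to C6, carries one hydrogen and no other group. C7, the atom next to C5, also carries one hydrogen and no other group. The same goes for C3 and C1 in the middle of the chain. The step as drawn is `O=[C:6]=[CH:8]/[CH:3]=[CH:1]\[CH:7]=[CH:5]/c1ccco1>>O=[C:6]1[CH:8]=[CH:3][CH:1]=[CH:7][C@H:5]1c1ccco1`.

The step drawn here, read from left to right, is a six-electron ring closure of a dienylketene to a cyclohexa-2,4-dienone.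

Now the account of the step, atom by atom. Walking along the reactant from the ketene oxygen gives C6, C8, C3, C1, C7, C5 and then the furan ring, an open chain with double and single bonds alternating. The C3-C1 double bond is drawn cis, and the C7-C5 double bond is drawn cis as well.

The product is a six-membered carbon ring made of C6, C8, C3, C1, C7 and C5. The two chain ends meet: C6-C5 forms, and this new bond closes the ring. No bond is drawn as breaking. The rest of the change is a shift of double bonds along the chain. C6-C8 drops to a single bond, C3-C1 drops to a single bond, and C7-C5 drops to a single bond. C8-C3 rises to a double bond, and C1-C7 rises to a double bond.

In the product C6 is a ring ketone carbon, still double-bonded to its oxygen. C5 has four single bonds, to C6, C7, its hydrogen and the furan ring, and it is drawn with a defined configuration. The furan ring is drawn alike on both sides and stays on C5 throughout.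

At B3LYP-D3(BJ)/def2-SVP in the gas phase: electronic energies, counted from the minimum at the reactant end of the path; a bond's progress is the share made of its change in Wiberg bond order between the path's two ends. The step has a barrier of 12.1 kcal/mol and a reaction energy of -21.2 kcal/mol. The saddle point has C6-C5 at 2.20 Å (bond order 0.30). The forming bond has come 32% of its way at the saddle point; the 176 steps of its class computed alike show a median of 26%, eight of ten between 24% and 29%: this step lies over the upper end of that span. These steps split at their median reaction energy, -29.4 kcal/mol: the more downhill half has its saddle points at a median of 25%, the other half at 28%: in this class the bonds have come less far at the saddle points of the more downhill steps; this step is of the less downhill half. The 167 classes computed alike, cut in three by their median reaction energies: in the most downhill third (-107.9 kcal/mol to -35.0 kcal/mol) the classes' saddle points lie at a median of 26%, in the middle third at 39%, in the third at the uphill end (-7.8 kcal/mol to +38.4 kcal/mol) at 51%; this step's class, at -29.4 kcal/mol, is of the middle third; for related steps textbooks know this direction, the more downhill the earlier the saddle point, as the Hammond postulate. A next step of this step's class has 3 points to allow for around the class's median: eight of ten or more of its steps keep within that; less far the more downhill that next step is.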